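Take the drawing and read the groups around the reacting atoms: `N1=C(c2ccc(OC)cc2)S[C@@]2(N1)C(N(C[CH:6]=[CH2:7])c1[c:8]c(ccc21)C)=O>>[C@@]12(NN=C(S2)c2ccc(OC)cc2)c2c3N(C[CH:6][CH2:7][c:8]3c(C)cc2)C1=O`. What sits on C8? It is a carbon of the benzene ring, it carries no hydrogen and it holds the unpaired electron, and its two ring neighbours bear the methyl group and the amide nitrogen. And what hangs on that nitrogen? The allyl group, with C6 as its middle carbon and C7 as its terminal methylene. The drawing shows a six-membered ring closure by an aryl radical onto an allyl group.

Now you ask which bonds change. C7-C8 forms, and C7-C6 becomes single. In the product the unpaired electron sits on C6, and C7 is a ring methylene joined to C8.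

Two questions for you about the transition state: how close are C7 and C8 there, and how much has C7-C6 stretched? Begin with the double bond of the allyl group: the calculation finds C7-C6 measuring 1.32 Å at the reactant end of the path. The computed geometry then has C7-C8 of length 2.33 Å in the transition structure and C7-C6 at 1.35 Å in the transition state. Set beside these, the new ring has C7-C8 measuring 1.51 Å at the end of the path and C7-C6 at 1.49 Å at the path's product end.

So how high is the step, and where does it finish? For the energies, gas-phase free energy (298 K and 1 atm, low modes treated after Grimme) is meant, counted from the starting minimum. Both energies and geometries are those of OrbMol v2, a neural network potential. The closure of C7 onto C8 comes with a barrier of 6.1 kcal/mol. The step as a whole has a reaction energy of -36.4 kcal/mol, between the two end minima. The path began from one starting conformer. The potential mimics ωB97M-V in def2-TZVPD.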